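Bonds to make and break, reading `CCC(C)(C)[CH:4]=[O+:2][BH3-:3]>>CCC(C)(C)[CH2:4][O:2][BH2:3]` from left to right: H3-C4 is the new bond and B3-H3 is lost. As drawn, from left to right, this step is a hydride shift from boron to carbon in the Lewis adduct of a borane and a carbonyl compound. Left side: one molecule, an aldehyde whose oxygen O2 is bound to the boron B3, and B3 carries three hydrogens, H3 among them. As drawn, this adduct is neutral overall with separated formal charges: plus on O2, minus on B3. C4 is the aldehyde carbon, holding one hydrogen and double-bonded to O2. The group on C4 is a quaternary carbon bearing two methyl groups and an ethyl group. Right side: again one molecule, an alkoxyborane, with C4 now a methylene carbon that holds the former H3 and its original hydrogen. C4-O2 drops to a single bond. B3 is three-coordinate on this side, against four-coordinate on the left. The product as drawn carries no formal charges. The two reaction energies told here are taken between the reactant and the product, each at its lowest located minimum, as the product side's energy less the reactant side's; a single level serves throughout, B3LYP-D3(BJ)/def2-SVP in the gas phase, for geometries and harmonic frequencies too; throughout this class one molecule becomes another. This step has an electronic reaction energy of -36.5 kcal/mol; with zero-point energy it stands at -33.9 kcal/mol: a correction of +2.6 kcal/mol. Every vibration keeps some energy even at absolute zero, its zero-point energy; as many molecules leave as entered, and what changes is how stiff the vibrations are. Class aside, over 14,077 computed steps in which one molecule becomes another, none larger than 26 non-hydrogen atoms, 0.0 kcal/mol is the median correction, and from -0.9 kcal/mol to +1.8 kcal/mol lie four in five; a step of an unknown class can go by its electronic reaction energy alone, give or take 1.8 kcal/mol. Narrowed to this class (253 counted steps) the median correction is +2.6 kcal/mol and four in five fall between +2.1 kcal/mol and +2.8 kcal/mol; this step's own correction lies inside that range. Knowing the class sharpens the estimate: add 2.6 kcal/mol to the electronic reaction energy of a further step to reach the one with zero-point energy, margin 0.5 kcal/mol, that range's farthest reach from its median; it is the correction's spread that the margin measures: how accurate the reaction energy is at this level is another matter. Here the rule by the count of molecules leaves -36.5 kcal/mol as it stands, and the calculation gives -33.9 kcal/mol: a gap of 2.6 kcal/mol, outside that rule's margin of 1.8 kcal/mol. With the class's median, -36.5 kcal/mol plus 2.6 kcal/mol, the estimate for this step, -33.9 kcal/mol, meets the computed value to the tenth; here the class's rule comes nearer.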